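Bonds to make and break, atom labels as in `C/[CH:8]=[CH:1]/COC/[CH:3]=[CH:7]/[CH:5]=[CH2:6]>>C[C@@H:8]1[CH2:6][CH:5]=[CH:7][C@H:3]2COC[C@H:1]21`: C6-C8 and C3-C1 are the two new bonds, and the remaining changes are changes of bond order among the same carbons. As drawn, from left to right, this step is an intramolecular Diels-Alder reaction.

The reactant is one open chain, an ether whose oxygen carries two methylene links. One link runs to C3, and the diene runs C3, C7, C5, C6. Its C3-C7 double bond is drawn trans, and its C5-C6 double bond ends in the unsubstituted methylene carbon C6. The other link runs to C1, one end of the alkene C8-C1, which is also drawn trans. C8 carries a methyl group. So diene and alkene belong to one molecule, joined between C3 and C1 by a tether of three atoms: methylene, oxygen, methylene.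

C6-C8 forms between the methylene end of the diene and the methyl-bearing alkene carbon. C3-C1 closes between the two carbons that carry the tether. C8-C1 drops to a single bond, C7-C3 and C6-C5 each drop to a single bond, and C5-C7 rises to a double bond.

The product has a new six-membered carbocycle of C8, C6, C5, C7, C3 and C1, with its one double bond at C5-C7. A new five-membered ring, made of C3, C1 and the tether, is fused to it along C3-C1. C6 is now a ring methylene, C8 bears the methyl group and one hydrogen, and C3 and C1 bear one hydrogen each. C8, C3 and C1 are drawn as defined stereocentres.

Electronic energies in the gas phase, barriers from the reactant at its lowest located minimum; both levels on geometries from B3LYP-D3(BJ)/def2-SVP. This step's barrier reads 24.0 kcal/mol at B3LYP-D3(BJ)/def2-SVP and 28.3 kcal/mol at ωB97M-V/def2-TZVP, a move by +4.3 kcal/mol. For that change the class's median is +5.0 kcal/mol over 329 steps computed alike; eight of ten lie between +4.1 kcal/mol and +6.1 kcal/mol; this step lies inside that span. Add the class's median to a barrier at B3LYP-D3(BJ)/def2-SVP: in eight of ten or more of these steps the sum lay within 1.1 kcal/mol of the barrier at ωB97M-V/def2-TZVP; on a next step of the class allow for as much. This step's own sum, 29.0 kcal/mol, misses its barrier at ωB97M-V/def2-TZVP by 0.7 kcal/mol: within the allowance.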